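Start with what is drawn. The reactant `O=C[CH2:9][O:1][CH3:3]` is a short chain: an aldehyde group, then the carbon C9, then the ether oxygen O1, then the methyl carbon C3. C9 therefore has the carbonyl carbon on one side and O1 on the other, and it carries H9. C3 is bonded only to O1 and to its hydrogens, H3 among them. The products are `[O-]C=[CH:9][O+:1]=[CH2:3]` and `[H][H]`. To get there, C3-H3 breaks, C9-H9 breaks, and H3-H9 forms. C3-O1 rises to a double bond as drawn, as does the bond from C9 to the carbonyl carbon, while the carbonyl C=O drops to a single bond, with a positive formal charge on O1 and a negative one on the former carbonyl oxygen. The reacting atoms H3, C3, O1, C9 and H9 make up a ring of five atoms at the transition state.

What would one expect from these structures alone? The forecaster reasoned that H3 would leave C3 as a hydride, with the lone pair on O1 expected to take up the positive charge left at C3. It thought that H9 would leave C9 as a proton, with the negative charge expected to spread onto the carbonyl oxygen. The forecaster judged that a charge-separated product with nothing around it to screen the charges should lie very high above the neutral aldehyde. The barrier would have to reach at least that height, and the forecaster expected poor overlap in the ring to add to it. On the sequence, the forecaster argued that the departure of H3 from C3 should drive the event, so that C3-H3 would be changing before H3-H9. With such a costly product, the transition state should look like the product side. The forecaster expected no resting point on the way, so that the whole event would run as a single continuous change.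

Now walk along the path. Two conventions are needed. On the energies, what follows is electronic energy at B3LYP-D3(BJ)/def2-SVP in the gas phase wherever nothing else is named, with each barrier counted from the minimum at the reactant end of the path. On the bonding, the charges are IAO charges and the bond orders are of Wiberg's kind, in the IAO basis.

The place to look at the start is the gap between the two hydrogens, set against the two bonds that hold them to carbon: 2% into the stretch of the path in which the bonds change, the electronic energy at B3LYP-D3(BJ)/def2-SVP in the gas phase stands at 23.2 kcal/mol above the minimum at the reactant end of the path; H3-H9 is 1.61 Å long (bond order 0.04), C3-H3 is 1.15 Å long (0.92), C9-H9 is 1.26 Å long (0.83).

Next, look at the same three distances near the middle of the stretch, and ask which partner each hydrogen now belongs to: 51% into that stretch the energy stands at 72.1 kcal/mol; H3-H9 is 0.91 Å long (bond order 0.61), C3-H3 is 1.64 Å long (0.35), C9-H9 is 1.80 Å long (0.28).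

Where on this stretch does the top lie? According to the calculation, the transition state comes at 60% of the stretch of the path in which the bonds change. On its position, the blind forecast that the transition state would be late holds: judged by how far the bond changes have come, the transition state is late.

Do the three bonds go one by one? For the two bonds to carbon, C9-H9 and C3-H3 are about equally far along at the transition state, and for the methyl hydrogen, at the transition state, C3-H3 and H3-H9 are about equally far along. On the sequence, the blind forecast that C3-H3 would change before H3-H9 along the path stays open: the calculation does not settle it. On the shape of the path, the forecast that the path would run in one stage holds: along the path the bonds change in one stage.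

How high is the top? The calculation gives a barrier of 72.6 kcal/mol in electronic energy above the minimum at the reactant end of the path at B3LYP-D3(BJ)/def2-SVP in the gas phase. On the same geometries, the second method gives a barrier of 82.6 kcal/mol in electronic energy above the minimum at the reactant end of the path at ωB97M-V/def2-TZVP//B3LYP-D3(BJ)/def2-SVP in the gas phase. As for the height, the blind forecast of 92.0 kcal/mol for the barrier in electronic energy above the minimum at the reactant end of the path at B3LYP-D3(BJ)/def2-SVP in the gas phase came out 19.4 kcal/mol too high.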